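`CC(C)[C:3]#[N+:8][C-:4](C)[C:5](C)=[O:1]`

One swap and nothing else: the group on C3 is isopropyl in `CC(=O)[C-](C)[N+]#CC(C)C` and 4-fluorophenyl in `CC(=O)[C-](C)[N+]#Cc1ccc(F)cc1`. Drawn with labels, the isopropyl reaction is `CC(C)[C:3]#[N+:8][C-:4](C)[C:5](C)=[O:1]>>CC(C)[c:3]1[o:1][c:5](C)[c:4](C)[n:8]1`. In both reactants C3 is triply bonded to N8, N8 is bonded to C4, which carries the formal negative charge, and C4 is bonded to C5, the carbonyl carbon with O1 on it. The product `C[c:4]1[n:8][c:3](C(C)C)[o:1][c:5]1C` has a five-membered ring, and for the other member it is `C[c:4]1[n:8][c:3](-c2ccc(F)cc2)[o:1][c:5]1C`. Going round that ring from O1: C3, N8, C4, C5. The one bond drawn as forming is C3-O1, with the carbonyl oxygen closing onto C3. The varied group stands directly on an atom that gains a bond, not on a neighbour of one.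

Open questions for these notes: what does the swap do to the barrier, what does the forming bond look like at each transition state, and where does each step end? Convention for everything below: energies are given in electronic energy at ωB97M-V/def2-TZVP//B3LYP-D3(BJ)/def2-SVP in the gas phase and a barrier is counted from the reactant at its lowest located minimum, unless something else is named. Now the barrier itself: from the 4-fluorophenyl member to the isopropyl member the barrier in electronic energy above the reactant at its lowest located minimum at ωB97M-V/def2-TZVP//B3LYP-D3(BJ)/def2-SVP in the gas phase goes down by 3.5 kcal/mol, from 4.3 kcal/mol to 0.8 kcal/mol.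

Next, the two transition states. The group stands on C3, and the bond to ask about is C3-O1. Bond orders are Wiberg bond orders in the IAO basis, at B3LYP-D3(BJ)/def2-SVP. Where on the path do they sit? The transition state is early in both members. How much of its bond order has C3-O1 picked up at that point? The share of its change in bond order that C3-O1 has made at the transition state of the 4-fluorophenyl member, 8%, and that at the transition state of the isopropyl member, 10%, are about the same.

Then the end of the step, the ring. The reaction energy in electronic energy between the reactant and the product, each at its lowest located minimum at ωB97M-V/def2-TZVP//B3LYP-D3(BJ)/def2-SVP in the gas phase for the 4-fluorophenyl member, -50.7 kcal/mol, and that for the isopropyl member, -51.2 kcal/mol, are about the same.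

Back to the transition states for the distance: how long is C3-O1 there? In the optimised structures, C3-O1 at the transition state of the isopropyl member, 2.49 Å, is shorter than that bond at the transition state of the 4-fluorophenyl member, 2.56 Å. Does that distance go along with the barrier in this pair? In this pair the lower barrier in electronic energy above the reactant at its lowest located minimum at ωB97M-V/def2-TZVP//B3LYP-D3(BJ)/def2-SVP in the gas phase goes with the shorter C3-O1 distance at the transition state. One more look at the barriers to close. The barrier in electronic energy above the reactant at its lowest located minimum at B3LYP-D3(BJ)/def2-SVP in the gas phase for the isopropyl member, 1.6 kcal/mol, is lower than that for the 4-fluorophenyl member, 3.2 kcal/mol.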